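The bonds at stake can be read from the drawn step `C=C/C=C/[c:9]1o[cH:5][cH:3][cH:2]1.FC(F)C[CH:4]=[O:1]>>C=C/C=C/[C@@:9]12O[C@@H:5]([CH:3]=[CH:2]1)[C@@H:4](CC(F)F)[O:1]2`. C5-C4 forms between the ring carbon C5 and the aldehyde carbon C4, and C9-O1 forms between the ring carbon C9, which carries the dienyl chain, and the aldehyde oxygen O1. No link between two atoms is lost outright; what gives way is double-bond character. C4-O1 drops to a single bond, C5-C3 and C2-C9 each drop to a single bond, and C3-C2 rises to a double bond. The ring oxygen stays bonded to C9 and C5, and the product is bicyclic. The step drawn here, read from left to right, is a hetero-Diels-Alder reaction of a diene with a heterodienophile. At the transition state the reacting atoms form a ring of six atoms, and its shape is endo.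

How high is the barrier of this step? One saddle point can be quoted with several correct numbers. What becomes of the figure when the kind of energy, the method or the medium is exchanged? What follows is electronic energy at ωB97M-V/def2-TZVP on geometries from B3LYP-D3(BJ)/def2-SVP in the gas phase, with each barrier counted from the separated molecules, wherever nothing else is named. The calculation assigns the step a barrier of 22.4 kcal/mol in electronic energy above the separated molecules at ωB97M-V/def2-TZVP//B3LYP-D3(BJ)/def2-SVP in the gas phase.

Zero-point energy enters first, and the step then has a barrier of 24.1 kcal/mol in electronic energy with zero-point energy above the separated molecules at ωB97M-V/def2-TZVP//B3LYP-D3(BJ)/def2-SVP in the gas phase. The enthalpy of activation is the enthalpy of the saddle point minus that of the separated molecules. Enthalpy places the step at a barrier of 23.3 kcal/mol in enthalpy above the separated molecules at ωB97M-V/def2-TZVP//B3LYP-D3(BJ)/def2-SVP in the gas phase. In its harmonic form, free energy gives a barrier of 37.5 kcal/mol in free energy (harmonic, 1 atm) above the separated molecules at ωB97M-V/def2-TZVP//B3LYP-D3(BJ)/def2-SVP in the gas phase. With the low modes given their own treatment, the step has a barrier of 38.4 kcal/mol in free energy (low modes after Grimme, 1 atm) above the separated molecules at ωB97M-V/def2-TZVP//B3LYP-D3(BJ)/def2-SVP in the gas phase. The standard state is the remaining choice. On passing to the other standard state, the harmonic treatment gives a barrier of 35.6 kcal/mol in free energy (harmonic, 1 M) above the separated molecules at ωB97M-V/def2-TZVP//B3LYP-D3(BJ)/def2-SVP in the gas phase. The treatment of the low modes then gives a barrier of 36.5 kcal/mol in free energy (low modes after Grimme, 1 M) above the separated molecules at ωB97M-V/def2-TZVP//B3LYP-D3(BJ)/def2-SVP in the gas phase.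

The method is the next thing to exchange, with the structures held in place. Keeping the structures of the saddle point and of the minima on both sides as B3LYP-D3(BJ)/def2-SVP gave them, the barrier in electronic energy above the separated molecules in the gas phase is 22.4 kcal/mol at B3LYP-D3(BJ)/def2-SVP, 27.5 kcal/mol at B3LYP/6-31G(d), 20.6 kcal/mol at B3LYP-D3(BJ)/6-31G(d), 25.0 kcal/mol at B3LYP-D3(BJ)/def2-TZVP and 22.4 kcal/mol at ωB97M-V/def2-TZVP. Each of these values can be set against that of the method behind the geometries. In one comparison, going from B3LYP-D3(BJ)/def2-SVP to B3LYP/6-31G(d)//B3LYP-D3(BJ)/def2-SVP, in electronic energy in the gas phase, raises the barrier, counted from the separated molecules, by 5.1 kcal/mol. In a second comparison, going from B3LYP-D3(BJ)/def2-SVP to B3LYP-D3(BJ)/6-31G(d)//B3LYP-D3(BJ)/def2-SVP, in electronic energy in the gas phase, lowers the barrier, counted from the separated molecules, by 1.8 kcal/mol. In a third comparison, going from B3LYP-D3(BJ)/def2-SVP to B3LYP-D3(BJ)/def2-TZVP//B3LYP-D3(BJ)/def2-SVP, in electronic energy in the gas phase, raises the barrier, counted from the separated molecules, by 2.6 kcal/mol.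

The medium comes last, through four continuum treatments. Beginning with the first, at B3LYP-D3(BJ)/def2-SVP, in electronic energy, a conductor-like polarizable continuum model of acetonitrile in place of the gas phase moves the barrier, counted from the separated molecules, by 0.0 kcal/mol: the two values count as about the same. In the second treatment, at B3LYP-D3(BJ)/def2-SVP, in electronic energy, the SMD (solvation model based on density) continuum model of acetonitrile in place of the gas phase moves the barrier, counted from the separated molecules, by 0.2 kcal/mol: the two values count as about the same. In the third treatment, at B3LYP-D3(BJ)/def2-SVP, in electronic energy, a conductor-like polarizable continuum model of toluene in place of the gas phase moves the barrier, counted from the separated molecules, by 0.0 kcal/mol: the two values count as about the same. In the fourth treatment, at B3LYP-D3(BJ)/def2-SVP, in electronic energy, the SMD (solvation model based on density) continuum model of toluene in place of the gas phase moves the barrier, counted from the separated molecules, by 0.3 kcal/mol: the two values count as about the same.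

Where the step leads is the last matter. The path has a 19.5 kcal/mol reaction energy in electronic energy between the minima at the two ends of the path at B3LYP-D3(BJ)/def2-SVP in the gas phase. The step has a 10.5 kcal/mol reaction energy in electronic energy between the minima at the two ends of the path at ωB97M-V/def2-TZVP//B3LYP-D3(BJ)/def2-SVP in the gas phase.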